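In the cyclobutanone `CC[C:4]1(CC)[CH2:2][C:1](=O)[CH2:7]1`, whose ring holds four carbons, two ethyl groups sit on C4 and the carbonyl oxygen sits on C1. The methylene carbons C2 and C7 each link C1 to C4. The reaction as drawn is `CC[C:4]1(CC)[CH2:2][C:1](=O)[CH2:7]1>>CC[C:4](CC)=[CH2:7].O=[C:1]=[CH2:2]`. The step drawn here, read from left to right, is a [2+2] cycloreversion of a cyclobutanone to a ketene and an alkene. Two ring bonds break, C2-C4 and C7-C1, and these two share no atom. The ring opens into two separate molecules. The other two ring bonds, C2-C1 and C4-C7, each rise to a double bond. The new double bond C4-C7 belongs to the alkene `CC[C:4](CC)=[CH2:7]`, where C4 bears two ethyl groups and C7 is a methylene end. The new double bond C2-C1 belongs to the ketene `O=[C:1]=[CH2:2]`, where C1 also bears the oxygen and C2 is a methylene end.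

Harmonic frequencies, geometries and energies all come from B3LYP-D3(BJ)/def2-SVP, gas phase; both barriers are heights above the reactant at its lowest located minimum; throughout this class one molecule passes through the saddle point. Zero-point energy is what a molecule's vibrations keep at absolute zero; a barrier takes in its change from starting point to saddle point. With zero-point energy the barrier of this step reads 41.7 kcal/mol, in electronic energy 43.6 kcal/mol: they differ by the correction, -1.9 kcal/mol. Counted over 53 of the class's steps, the correction has a median of -2.1 kcal/mol; the middle four fifths reach from -2.6 kcal/mol to -1.8 kcal/mol; the step told here lies inside that range. For a further step of the class: its electronic barrier less 2.1 kcal/mol, margin 0.5 kcal/mol: enough in at least four of five counted steps. Applied here the rule yields 41.5 kcal/mol, the calculation 41.7 kcal/mol; that leaves 0.2 kcal/mol, which is inside the margin.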